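The reactant `CC(=O)c1ccc(C2=CCS(=O)(=O)C2)cc1` is a five-membered ring with one sulfur atom and four carbon atoms. In the labelled drawing, `CC(=O)c1ccc([C:5]2=[CH:1][CH2:3][S:6](=O)(=O)[CH2:4]2)cc1`, S6 carries two oxygen atoms and stands between the methylene carbons C3 and C4. C5 carries a benzene ring with an acetyl group in the para position, and C1, the other end of the ring double bond, carries one hydrogen. Two bonds break, C3-S6 and C4-S6. C3-C1 rises to a double bond, C5-C4 rises to a double bond, and C1-C5 drops to a single bond. The aryl group stays on C5 in `C=CC(=C)c1ccc(C(C)=O)cc1`, and S6 leaves with its two oxygen atoms as `O=S=O`.

As drawn, from left to right, this step is a cheletropic loss of sulfur dioxide from a 3-sulfolene to a diene.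

The saddle point and the minima on both sides were optimised at B3LYP-D3(BJ)/def2-SVP, and each other level named here is a single point on those geometries. How high is the saddle point for this change? How far does that number differ from level to level? What reaction energy stands beside it?

The level is B3LYP-D3(BJ)/def2-SVP in the gas phase and the energies are given in electronic energy, unless something else is named; a barrier is counted from the reactant at its lowest located minimum. The optimisation level itself assigns the step a barrier of 20.1 kcal/mol in electronic energy above the reactant at its lowest located minimum at B3LYP-D3(BJ)/def2-SVP in the gas phase. With the basis set kept, a single point returns a barrier of 27.5 kcal/mol in electronic energy above the reactant at its lowest located minimum at PBE0-D3(BJ)/def2-SVP//B3LYP-D3(BJ)/def2-SVP in the gas phase. Two of the levels then share a functional and differ in basis set. The first of this pair yields a barrier of 30.0 kcal/mol in electronic energy above the reactant at its lowest located minimum at M06-2X/6-31G(d)//B3LYP-D3(BJ)/def2-SVP in the gas phase. The second yields a barrier of 28.0 kcal/mol in electronic energy above the reactant at its lowest located minimum at M06-2X/6-311+G(d,p)//B3LYP-D3(BJ)/def2-SVP in the gas phase. With that basis set kept and another functional in place, the calculation has a barrier of 29.2 kcal/mol in electronic energy above the reactant at its lowest located minimum at ωB97X-D/6-311+G(d,p)//B3LYP-D3(BJ)/def2-SVP in the gas phase. The last level in the series, with a basis set of its own, gives a barrier of 33.6 kcal/mol in electronic energy above the reactant at its lowest located minimum at ωB97M-V/def2-TZVP//B3LYP-D3(BJ)/def2-SVP in the gas phase.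

What separates the two sides of the step, once `C=CC(=C)c1ccc(C(C)=O)cc1` and `O=S=O` stand apart? The optimisation level assigns a reaction energy of 9.2 kcal/mol in electronic energy between the separate, relaxed molecules of the two sides at B3LYP-D3(BJ)/def2-SVP in the gas phase. The single point with the basis set kept returns a reaction energy of 20.8 kcal/mol in electronic energy between the separate, relaxed molecules of the two sides at PBE0-D3(BJ)/def2-SVP//B3LYP-D3(BJ)/def2-SVP in the gas phase. The pair sharing a functional yields, for its first member, a reaction energy of 17.0 kcal/mol in electronic energy between the separate, relaxed molecules of the two sides at M06-2X/6-31G(d)//B3LYP-D3(BJ)/def2-SVP in the gas phase. Its second member yields a reaction energy of 14.2 kcal/mol in electronic energy between the separate, relaxed molecules of the two sides at M06-2X/6-311+G(d,p)//B3LYP-D3(BJ)/def2-SVP in the gas phase. The next single point has a reaction energy of 13.1 kcal/mol in electronic energy between the separate, relaxed molecules of the two sides at ωB97X-D/6-311+G(d,p)//B3LYP-D3(BJ)/def2-SVP in the gas phase. The series closes with a reaction energy of 18.3 kcal/mol in electronic energy between the separate, relaxed molecules of the two sides at ωB97M-V/def2-TZVP//B3LYP-D3(BJ)/def2-SVP in the gas phase.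

How large is each difference in the barrier, set against the level that found the geometry? For the single point with the basis set kept, going from B3LYP-D3(BJ)/def2-SVP to PBE0-D3(BJ)/def2-SVP//B3LYP-D3(BJ)/def2-SVP, in electronic energy in the gas phase, raises the barrier, counted from the reactant at its lowest located minimum, by 7.4 kcal/mol. Within the pair sharing a functional, going from B3LYP-D3(BJ)/def2-SVP to M06-2X/6-31G(d)//B3LYP-D3(BJ)/def2-SVP, in electronic energy in the gas phase, raises the barrier, counted from the reactant at its lowest located minimum, by 9.9 kcal/mol. For its second member, going from B3LYP-D3(BJ)/def2-SVP to M06-2X/6-311+G(d,p)//B3LYP-D3(BJ)/def2-SVP, in electronic energy in the gas phase, raises the barrier, counted from the reactant at its lowest located minimum, by 7.9 kcal/mol. The next entry in the series is this one: going from B3LYP-D3(BJ)/def2-SVP to ωB97X-D/6-311+G(d,p)//B3LYP-D3(BJ)/def2-SVP, in electronic energy in the gas phase, raises the barrier, counted from the reactant at its lowest located minimum, by 9.1 kcal/mol. For the last level of the series, going from B3LYP-D3(BJ)/def2-SVP to ωB97M-V/def2-TZVP//B3LYP-D3(BJ)/def2-SVP, in electronic energy in the gas phase, raises the barrier, counted from the reactant at its lowest located minimum, by 13.5 kcal/mol.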